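Start with the drawing alone: `C[CH:9]([NH2:6])[CH:3](N)[CH:1]=O>>C/[CH:9]=[CH:3]\N.O=[CH:1][NH2:6]`.

The forecaster pictured a four-center fragmentation in which the formyl group would migrate from C3 to N6. What must change can be read off the structures: N6 sits on C9, the formyl carbon C1 sits on C3, and C3 also bears the second amino group. N6-C1 forms, C3-C1 and C9-N6 break, and C3-C9 rises to a double bond. The reacting atoms N6, C9, C3 and C1 make up a ring of four atoms at the transition state.

What would a barrier rest on? The forecaster reasoned that a four-center process would be costly because the forming and breaking bonds would overlap poorly. It argued that the electrophilic aldehyde carbon C1 should soften that cost. It thought the amino group on C3 and the amide in the product should help as well. It concluded that breaking two sigma bonds through a four-membered array should still be the main expense.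

What would the saddle point look like? The forecaster expected the addition of the nitrogen to C1 to lead the way, so N6-C1 should be nearly made there. It expected C3-C1 to be substantially stretched by then. The forecaster concluded that one bond largely formed and another largely broken would place the transition state midway along the path, which would make it central.

Each of these needs checking, and the first thing to ask is whether there is a single saddle point to speak of. The optimised structure has a single imaginary frequency of 618i cm-1. Which bonds carry that motion? Of the stretching of the three forming and breaking bonds in the imaginary mode, C9-N6 makes up 56%, and of the stretching of the three forming and breaking bonds in the imaginary mode, C3-C1 makes up 39%.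

How short is the new bond at the saddle point? The path ends on an N6-C1 distance of 1.36 Å at the product end of the path, and the transition state has an N6-C1 distance of 1.55 Å at the transition state. On that distance, the forecast of 1.70 Å for N6-C1 came out 0.15 Å too long, which counts as a hit.

And the bond that links the formyl carbon to the backbone? The reactant end has a C3-C1 distance of 1.52 Å at the reactant end of the path, the transition state a C3-C1 distance of 1.82 Å at the transition state. The forecast of 2.10 Å for C3-C1 came out 0.28 Å too long.

The remaining bond is C9-N6: a C9-N6 distance of 1.46 Å at the reactant end of the path, then a C9-N6 distance of 2.02 Å at the transition state.

Distances alone leave open how far each bond has come, so another measure is needed. Here by bond order is meant the Wiberg bond order in the IAO basis, by charge the IAO charge, at B3LYP-D3(BJ)/def2-SVP. The three bonds stand at N6-C1 with a bond order of 0.83 at the transition state, C3-C1 with a bond order of 0.57 and C9-N6 with a bond order of 0.41. The bond order of C3-C1 at the transition state, 0.57, is larger than that of C9-N6, 0.41. The backbone has C3-C9 with a bond order of 1.21 at the transition state.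

How much of the way is that? N6-C1 has covered 66% of the way to its product bond order, and C3-C1 has covered 41% of the way to its product bond order. C9-N6 has covered 60% of the way to its product bond order. The three forming and breaking bonds have made 56% of their change in bond order on average.

Where does that leave the saddle point on the path? The blind forecast that the transition state would be central holds: the transition state is central. Does one change trail another? Along the path C3-C1 lags behind N6-C1. Does the path pause anywhere on the way? The path runs in one stage.

That leaves the energy, the one quantity still open. Barriers are counted from the minimum at the reactant end of the path; unless something else is named they are given in electronic energy, in the gas phase, at ωB97M-V/def2-TZVP//B3LYP-D3(BJ)/def2-SVP. The balance of the step is a reaction energy in electronic energy between the minima at the two ends of the path at ωB97M-V/def2-TZVP//B3LYP-D3(BJ)/def2-SVP in the gas phase that comes to -3.4 kcal/mol.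

How high is the pass? With the saddle point and the minima on both sides kept as optimised at B3LYP-D3(BJ)/def2-SVP, the barrier in electronic energy above the minimum at the reactant end of the path in the gas phase comes to 55.2 kcal/mol at B3LYP-D3(BJ)/def2-SVP, 59.9 kcal/mol at M06-2X/def2-TZVP and 59.3 kcal/mol at ωB97M-V/def2-TZVP. The blind forecast of 50.0 kcal/mol for the barrier in electronic energy above the minimum at the reactant end of the path at ωB97M-V/def2-TZVP//B3LYP-D3(BJ)/def2-SVP in the gas phase came out 9.3 kcal/mol too low.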